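Which groups sit at the reacting atoms? In `[CH2:1]=[O+:5][O-:7].CC(C)C[CH:9]=[CH2:6]>>CC(C)C[C@@H:9]1[CH2:1][O:5][O:7][CH2:6]1`, C9 carries an isobutyl group and one hydrogen, C6 is a methylene end, and C1, on the other molecule, is a methylene end as well.

As drawn, from left to right, this step is a 1,3-dipolar cycloaddition of a carbonyl oxide to an alkene.

What is each molecule? On the left, the carbonyl oxide is a chain of three atoms: C1 is doubly bonded to O5, which bears the formal positive charge, and O7 at the other end bears the formal negative charge. Its partner is an open-chain alkene with the double bond C9-C6. On the right stands one neutral molecule, a saturated five-membered ring that runs C1, O5, O7, C6, C9, with the isobutyl group on C9, drawn with a stereo mark only because the labels tell its two identical ring arms apart.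

Which bonds change? Between the two molecules, C1-C9 forms and O7-C6 forms. Within them, C1-O5 drops to a single bond and C9-C6 drops to a single bond. The two formal charges are gone on the product side.

Only the level of the energy changes: the geometries are those of B3LYP-D3(BJ)/def2-SVP; each reaction energy is taken between the separate, relaxed molecules of the two sides; electronic energies in the gas phase are used throughout.

This step's reaction energy reads -61.9 kcal/mol at B3LYP/def2-SVP and -66.5 kcal/mol at B3LYP-D3(BJ)/def2-SVP, a shift of -4.6 kcal/mol.

For this class (241 counted steps), the median shift is -5.2 kcal/mol and eight of ten fall between -6.5 kcal/mol and -4.5 kcal/mol; this step is among those counted and lies inside that span.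

For a further step of this class, the class's rule gives its reaction energy at B3LYP-D3(BJ)/def2-SVP as the one at B3LYP/def2-SVP less 5.2 kcal/mol; the margin is 1.3 kcal/mol, as far as that span reaches from the median; the margin tells how well the one level can stand in for the other in this class, not how accurate either is.

For this step the rule yields -61.9 kcal/mol less 5.2 kcal/mol, that is -67.1 kcal/mol, where B3LYP-D3(BJ)/def2-SVP gives -66.5 kcal/mol; 0.6 kcal/mol apart, inside the margin.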